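Which bonds have to be made and broken in `CN(C)C(=O)[C:1]1=[CH:2][CH2:4][C:9](=O)[O:7][CH2:3]1>>CN(C)C(=O)[C:1]([CH:2]=[CH2:4])=[CH2:3].O=[C:9]=[O:7]`? Two bonds break, C4-C9 and C3-O7, and no bond forms between atoms that were apart. Everything else is a change of order between atoms that stay joined.

Let us read the left side properly. The reactant `CN(C)C(=O)[C:1]1=[CH:2][CH2:4][C:9](=O)[O:7][CH2:3]1` is a six-membered ring with one oxygen in it and a carbonyl group beside that oxygen, so it is a cyclic ester. Walk round it with the labels. C1 carries the dimethylamide group and is double-bonded to C2. C2 is joined to the methylene carbon C4, C4 to the carbonyl carbon C9, C9 to the ring oxygen O7, O7 to the methylene carbon C3, and C3 back to C1.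

Now, what do you get when you cut the ring at C4-C9 and C3-O7? Two fragments: one of three atoms, C9 with its two oxygens, and one of four carbons, C3, C1, C2 and C4. What becomes of the three-atom fragment? O7-C9 rises to a double bond, and with the carbonyl oxygen already on C9 you have `O=C=O`, carbon dioxide.

And the four carbons? C3 and C4 are each short of one bond. C4-C2 rises to a double bond, C1-C3 rises to a double bond, and C2-C1 drops to a single bond. The result is `[CH2:4]=[CH:2][C:1](=[CH2:3])C(=O)N(C)C`, a diene with the dimethylamide group still on C1 and with C3 and C4 as its two methylene ends. All of these changes belong to one step, with one saddle point between the ring and the two products. How high is that saddle point?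

No structure was relaxed in a solvent: each number there rests on single points at the gas-phase geometries and is set against the gas phase; energies are electronic, at B3LYP-D3(BJ)/def2-SVP, the barrier counted from the minimum at the reactant end of the path; 0.5 kcal/mol or less counts as about the same. For this loss of carbon dioxide from the ring, the calculation gives a barrier of 37.9 kcal/mol in the gas phase. Acetonitrile lowers the barrier by 1.0 kcal/mol in the conductor-like model and lowers it by 0.6 kcal/mol in SMD. Toluene lowers the barrier by 0.5 kcal/mol in the conductor-like model and leaves it unchanged to the tenth of a kcal/mol in SMD: both count as about the same as in the gas phase. Acetonitrile and toluene leave the barrier about where the other does, 0.5 kcal/mol apart, both in the conductor-like model. C9 and O7 stay bonded to each other through the step and leave the ring as parts of one molecule. Charges are IAO charges. The labelled atoms are the ring atoms of the reactant as drawn, C1, C2, C3, C4, O7 and C9, and the bonds that change at them are C4-C9 and C3-O7, which break, O7-C9, C4-C2 and C1-C3, which rise to double bonds, and C2-C1, which drops to a single bond. At the transition state the labelled atoms bear about as much charge, signs aside, as at the reactant end of the path. Take 100 steps computed alike whose labelled atoms bear about as much charge, signs aside, at the transition state: acetonitrile in the conductor-like model lowers the barrier in 54 of them, leaves it about the same in 33 and raises it in 13; this step is among the 54 with the lower barrier; in SMD acetonitrile lowers this step's barrier.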